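When a four-membered ring comes apart into two double bonds, how evenly do its two breaking bonds share the work at the saddle point?

The reactant is `C[C:7]12C[CH:2]1[CH:1](N)[N:6]2N`. Its reacting atoms are C7, C2, C1 and N6, and they make up a ring of four: C7 is bonded to C2, C2 to C1, C1 to N6, and N6 to C7. C7 and C2 also share a three-membered ring with a methylene carbon. C7 carries a methyl group, C1 an amino group, and N6 a second amino group. The product is `C/[C:7](C/[CH:2]=[CH:1]\N)=[N:6]/N`, an open chain. Setting the two drawings side by side, C7-C2 breaks and C1-N6 breaks. C1-C2 rises to a double bond, and C7-N6 rises to a double bond. Two opposite sides of the four-membered ring are lost and the other two sides remain, each with one bond added. With C7-C2 gone, the three-membered ring is opened as well, and the methylene carbon becomes the link between the two new double bonds.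

What has to be known next is the geometry of the one picture in between. How long are the two breaking bonds there? The calculation gives lengths of 1.80 Å for C7-C2 and 2.23 Å for C1-N6 at the transition state.

Lengths of a carbon-carbon and a carbon-nitrogen bond are hard to set against each other directly. Is there a measure that puts both on one scale? There is: by bond order is meant the Wiberg bond order in the IAO basis, by charge the IAO charge, at B3LYP-D3(BJ)/def2-SVP on the data set's geometries. On that scale the calculation finds that the bond order of C1-N6 at the transition state, 0.24, is smaller than that of C7-C2, 0.52. How does each stand against its own change between reactant and product? The calculation gives that C7-C2 has made 33% of its change in bond order at the transition state, and that C1-N6 has made 75% of its change in bond order. C1-N6 is further along than C7-C2 at the transition state.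

What of the two bonds that stay? The saddle point shows C1-C2 with a bond order of 1.14 at the transition state and C7-N6 with a bond order of 1.12.

With one bond stretched this way, where does the charge sit on its two atoms? The calculation puts N6 with a charge of -0.52 e beside C1 with a charge of 0.16 e.

Does the saddle point look like the reactant or like the product? By the calculation, on average the two breaking bonds stand at 54% of their change in bond order at the transition state, and this is a central transition state.

Only now the heights, and a word on how they are counted: energies are given in electronic energy at B3LYP-D3/TZVP in the gas phase, unless something else is named, and a barrier is counted from the reactant as the data set optimised it on its own. The RGD1 data set gives the energies, at B3LYP-D3/TZVP; ours, on the set's geometries, are the bond orders and charges, at B3LYP-D3(BJ)/def2-SVP; the set assigned the saddle point to this reaction with a trained classifier, and it reports no path followed from it at a DFT level. The data set lists this step in the opposite direction: the side told here as the reactant is the one that it lists as the product, and the barrier told here is counted from the data set's own energies of the saddle point and of that side.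

How high is the climb to open the ring? The calculation gives a barrier of 41.4 kcal/mol in electronic energy at B3LYP-D3/TZVP in the gas phase (above the reactant as the data set optimised it on its own). How do the two sides compare? The calculation finds a -39.0 kcal/mol reaction energy in electronic energy at B3LYP-D3/TZVP in the gas phase (between the molecules of the two sides, each as the data set optimised it on its own). And what does the way back cost, closing the open chain to the two fused rings? The calculation gives a reverse barrier in electronic energy at B3LYP-D3/TZVP in the gas phase (above the product as the data set optimised it on its own) that comes to 80.4 kcal/mol.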